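`C[S@@:2](=O)[O:7][CH2:1][C:8]#[C:3]c1cccc(Cl)c1>>C[S@@:2](=O)(=[O:7])[C:3](c1cccc(Cl)c1)=[C:8]=[CH2:1]`

`COC[C:3]#[C:8][CH2:1][O:7][S@:2](C)=O>>COC[C:3](=[C:8]=[CH2:1])[S@@:2](C)(=O)=[O:7]`

The two reactions drawn here belong to one class: read from left to right, each is a [2,3] rearrangement of a propargyl sulfinate to an allenyl sulfone.

The single change sits on C3: an aryl ring in the 3-chlorophenyl member, an ether chain in the methoxymethyl member. The rest of the skeleton is shared. Each reactant is a propargyl sulfinate. S2 carries a methyl group and a doubly bonded oxygen, and its single bond to O7 links it to the methylene carbon C1. C1 is attached to the alkyne carbon C8, and C8 is triply bonded to C3.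

Same bond changes in both: C3-S2 forms and C1-O7 breaks. C8-C1 rises to a double bond, O7-S2 rises to a double bond, and C3-C8 goes from triple to double. S2, O7, C1, C8 and C3 make up a ring of five atoms at the transition state.

So the changed group stands directly on a reacting atom, one that gains a bond. In the 3-chlorophenyl member, C3 is bonded to a ring carbon, with the chlorine meta to that attachment. In the methoxymethyl member, C3 is bonded to a methylene carbon bearing the methoxy oxygen.

Products: allenyl sulfones. C1, C8 and C3 form the allene, with C1 as its methylene end. C3 holds the changed group and S2, and S2 now has two doubly bonded oxygens and its methyl group.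

Either member's barrier starts from the reactant at its lowest located minimum; the geometries come from B3LYP-D3(BJ)/def2-SVP for both levels; all barriers here are electronic energies in the gas phase; two barriers that lie 1.0 kcal/mol or less apart count as too close to call.

At B3LYP-D3(BJ)/def2-SVP, the 3-chlorophenyl member has a barrier of 33.4 kcal/mol and the methoxymethyl member one of 31.2 kcal/mol; the gap is 2.2 kcal/mol, and the lower barrier is the methoxymethyl member's.

The barriers at B3LYP-D3(BJ)/def2-TZVP are 27.8 kcal/mol for the 3-chlorophenyl member and 24.9 kcal/mol for the methoxymethyl member; between the two lies a gap of 2.9 kcal/mol, the methoxymethyl member being the lower.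

From B3LYP-D3(BJ)/def2-SVP to B3LYP-D3(BJ)/def2-TZVP the 3-chlorophenyl member's barrier moves by -5.6 kcal/mol and the methoxymethyl member's by -6.3 kcal/mol; the methoxymethyl member's barrier less the 3-chlorophenyl member's makes a gap of -2.2 kcal/mol before the change and of -2.9 kcal/mol after, a move of 0.7 kcal/mol.

Taking the counted pairs of the class together, 39 pairs of 33 reactions, a single barrier moves by a median of 6.1 kcal/mol, the gap of a pair by a median of 0.4 kcal/mol, signs left aside; eight of ten gaps keep within 1.0 kcal/mol; counted over the 13 pairs whose gap is called at B3LYP-D3(BJ)/def2-SVP: the same order at B3LYP-D3(BJ)/def2-TZVP in 7, the other order in none, too close to call in 6; the count holds this pair too.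

Turning to a further pair of the class, the estimate of the gap at B3LYP-D3(BJ)/def2-TZVP is the gap at B3LYP-D3(BJ)/def2-SVP, to within 1.0 kcal/mol in eight cases of ten; a single barrier is another matter: its median move, 6.1 kcal/mol, is at least twice the gap's, 0.4 kcal/mol; these numbers are on the change of level alone, not on how true either level is.

Here the gap moves by 0.7 kcal/mol and so lies within the 1.0 kcal/mol that eight of ten keep; the order of the two holds, with the methoxymethyl member the lower at B3LYP-D3(BJ)/def2-SVP as at B3LYP-D3(BJ)/def2-TZVP.

How often such an estimate holds was counted on some computed cases of the class; for further cases it may hold less often.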